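`CN(C)[C:8]([O:1][CH2:4][C:7](c1ccccc1)=[CH2:5])=[S:6]`

On the starting side, C8 carries a dimethylamino group and is bonded to S6 by a double bond and to O1 by a single bond. O1 leads to the methylene carbon C4. C4 sits on C7, which bears a phenyl group and is joined by a double bond to the terminal methylene carbon C5. S6 and C5 stand at the two ends of a chain that runs through C8, O1, C4 and C7. The drawing to work from is `CN(C)[C:8]([O:1][CH2:4][C:7](c1ccccc1)=[CH2:5])=[S:6]>>CN(C)[C:8](=[O:1])[S:6][CH2:5][C:7](c1ccccc1)=[CH2:4]`.

The step drawn here, read from left to right, is a concerted [3,3] rearrangement of an O-allylic thiono compound to the S-allylic thiolo compound.

S6-C5 forms and O1-C4 breaks. On the drawing, C8-O1 rises to a double bond and S6-C8 drops to a single bond, while C4-C7 rises to a double bond and C7-C5 drops to a single bond. At the transition state the reacting atoms form a ring of six atoms, in a chair.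

From these structures one would expect a single transition state, with both bond changes coupled and no intermediate on the way. The forecaster reasoned that the diffuse orbitals of S6 should reach C5 while O1-C4 would still be mostly intact. It concluded that S6-C5 should change ahead of O1-C4. The forecaster argued that the carbonyl group should be much stronger than the thiocarbonyl group and that the step should be clearly exothermic. It inferred that the transition state should be early and that the system there would still look like the reactant. The forecaster thought that the phenyl group on C7 would lower the barrier a little and that the dimethylamino group on C8 would raise it slightly. The forecaster guessed its barrier from that balance.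

Now to the calculation. In what comes, energies are given in electronic energy at B3LYP-D3(BJ)/def2-SVP in the gas phase, unless something else is named, and a barrier is counted from the minimum at the reactant end of the path. The bond orders are of Wiberg's kind, in the IAO basis and the charges are IAO charges.

Where does the transition state lie? The transition state lies at 39% of the stretch of the path in which the bonds change. How do S6-C5 and O1-C4 stand there? At 39% of the stretch of the path in which the bonds change the electronic energy at B3LYP-D3(BJ)/def2-SVP in the gas phase is 27.5 kcal/mol above the minimum at the reactant end of the path, with S6-C5 at 2.55 Å (bond order 0.33), O1-C4 at 1.87 Å (0.45). The blind forecast that the transition state would be early does not hold: the two forming and breaking bonds have made 42% of their change in bond order at the transition state, on average: by that measure (under 40% early, over 60% late) it is central; where it lies on the way, in per cent of the stretch, is another measure.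

How high is the top of the climb? The calculation gives a 33.2 kcal/mol barrier in electronic energy above the minimum at the reactant end of the path at ωB97M-V/def2-TZVP//B3LYP-D3(BJ)/def2-SVP in the gas phase. Beside it stands a 27.5 kcal/mol barrier in electronic energy above the minimum at the reactant end of the path at B3LYP-D3(BJ)/def2-SVP in the gas phase. The blind forecast of 27.0 kcal/mol for the barrier in electronic energy above the minimum at the reactant end of the path at B3LYP-D3(BJ)/def2-SVP in the gas phase was 0.5 kcal/mol too low, which counts as a hit.

The pair to watch next is S6 and C5, with O1 and C4 beside them: at 49% of the stretch of the path in which the bonds change the electronic energy at B3LYP-D3(BJ)/def2-SVP in the gas phase is 26.4 kcal/mol above the minimum at the reactant end of the path, with S6-C5 at 2.48 Å (bond order 0.45), O1-C4 at 1.99 Å (0.31). Then, for the same S6-C5 and O1-C4, at 98% of that stretch the energy is 6.3 kcal/mol, with S6-C5 at 1.99 Å (bond order 0.89), O1-C4 at 2.45 Å (0.03). At 98% of that stretch the path is not yet at its end: the energy there lies 17.2 kcal/mol above the minimum at the product end of the path. The step has a reaction energy of -10.9 kcal/mol in electronic energy between the minima at the two ends of the path at B3LYP-D3(BJ)/def2-SVP in the gas phase.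

How many stages does the path have? The blind forecast that the path would run in one stage holds: the path runs in one stage. And the sequence of S6-C5 and O1-C4 along the path? The forecast that S6-C5 would change before O1-C4 along the path is one that the numbers lean against: they put O1-C4 ahead, though not by enough on every measure for a firm call.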